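`C[C:7](C)=[S+:5][O-:1].Fc1c(F)c(F)c([C:6]#[CH:3])c(F)c1F`

The ring of atoms in which the bonds change has five members at the saddle point, S5, O1, C6, C3 and C7, in the reaction `C[C:7](C)=[S+:5][O-:1].Fc1c(F)c(F)c([C:6]#[CH:3])c(F)c1F>>C[C:7]1(C)[S:5][O:1][C:6](c2c(F)c(F)c(F)c(F)c2F)=[CH:3]1`. The step drawn here, read from left to right, is a 1,3-dipolar cycloaddition of a sulfine (a thiocarbonyl oxide) to an alkyne. The sulfine is `C[C:7](C)=[S+:5][O-:1]`. Its carbon C7 carries two methyl groups and stands in a double bond to S5. S5 bears a formal positive charge and is singly bonded to O1, which bears a formal negative charge, so the chain C7, S5, O1 is the three-atom unit of the step, with C7 and O1 as its ends. The alkyne is `[CH:3]#[C:6]c1c(F)c(F)c(F)c(F)c1F`. Its triple bond joins C6 and C3. C3 is the terminal carbon and carries one hydrogen atom. C6 carries a benzene ring whose five remaining ring carbons each bear a fluorine atom. This partner is neutral as drawn, with no formal charge on either alkyne carbon. The ends of the sulfine unit pair with the alkyne carbons in one definite way: C7 with the hydrogen-bearing C3, and O1 with the aryl-bearing C6. Two bonds form, C7-C3 and O1-C6. In the same step, C7-S5 drops to a single bond and C3-C6 drops to a double bond. No bond breaks as drawn. The two methyl groups and the fluorinated benzene ring stand outside the bonds that change. The product, `C[C:7]1(C)[CH:3]=[C:6](c2c(F)c(F)c(F)c(F)c2F)[O:1][S:5]1`, is a neutral five-membered ring containing sulfur and oxygen, closed by the two new bonds: C7 bears its two methyl groups beside S5 and C3, C3 keeps its hydrogen atom, and C6 bears O1 and the fluorinated ring. B3LYP-D3(BJ)/def2-SVP for energies, geometries and harmonic frequencies alike, ideal gases at 298.15 K and 1 atm each; in this class two molecules meet at the saddle point, and barriers count from the separated molecules. A Gibbs free energy of activation adds to the electronic barrier the changes in zero-point energy, thermal enthalpy and, times minus the temperature, entropy. In electronic energy 11.1 kcal/mol, in free energy 24.0 kcal/mol: this reaction's correction comes to +12.9 kcal/mol. The entropy term alone comes to +12.5 kcal/mol: at the saddle point two molecules move as one unit, and free motion has turned into vibration. In the 615 reactions counted for this class the median correction is +13.8 kcal/mol, four in five from +12.6 kcal/mol to +15.3 kcal/mol; here it lies inside that range. What to try on a further reaction of the class: add 13.8 kcal/mol, allow a margin of 1.5 kcal/mol; at least four cases in five stayed inside that. 11.1 kcal/mol plus 13.8 kcal/mol makes 24.9 kcal/mol; computed: 24.0 kcal/mol; the gap, 0.9 kcal/mol, lies inside the margin.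

How often such an estimate holds was counted on some computed cases of the class; for further cases it may hold less often.

Oxidised sulfur needs a larger basis than def2-SVP. This step's electronic barrier is better taken from ωB97M-V/def2-TZVP, which on the same geometries gives 22.1 kcal/mol.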